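A methyl group on an amine nitrogen, itself attached to a ring carbon, holds the reacting atoms of the step `c1cc([NH:8][CH3:4])n[nH]1>>c1cc([NH2+:8][CH2-:4])n[nH]1`. In this step, as in every member of its class, a hydrogen-nitrogen bond forms and a carbon-hydrogen bond breaks; the members are steps that start from one molecule, all from two public data sets and recomputed here. Membership goes by the changing bonds and by which of them share an atom, not by what else the molecule bears; the largest member has 9 non-hydrogen atoms. C4 is the methyl carbon and carries three hydrogens, among them H4. Its remaining neighbour is N8. N8 has three neighbours: C4, a hydrogen of its own, and a carbon of the ring. The ring has five members, three carbons and two adjacent nitrogens, and one of those nitrogens bears a hydrogen. The ring carbon attached to the amine nitrogen has the hydrogen-free ring nitrogen on one side and a ring carbon bearing a hydrogen on the other. The reactant carries no formal charge on any atom. C4 and N8 are directly bonded, and H4 shifts between these two neighbours. C4-H4 breaks and N8-H4 forms in the same step. In the product, N8 bears two hydrogens, the former H4 among them, and a formal positive charge, while C4 is a methylene end with two hydrogens and a formal negative charge. Barriers from the minimum at the reactant end of the path, in electronic energy, in the gas phase, on geometries optimised at B3LYP-D3(BJ)/def2-SVP. From M06-2X/def2-TZVP to ωB97M-V/def2-TZVP this step's barrier goes from 86.0 kcal/mol to 84.9 kcal/mol: by -1.1 kcal/mol. Over 223 steps of the class, computed alike, that change has a median of -1.2 kcal/mol; its middle eight tenths run from -2.5 kcal/mol to 0.0 kcal/mol: this step lies inside that span. A median move of -1.2 kcal/mol is less than the scatter around it: the allowance counts for more than the median; what carries over to a next step computed alike is the barrier at M06-2X/def2-TZVP plus the class's median, with an allowance of 1.3 kcal/mol, as an estimate of the barrier at ωB97M-V/def2-TZVP: eight of ten or more of the counted steps lay inside. If nothing is added, this step's barrier at M06-2X/def2-TZVP is 1.1 kcal/mol off the one at ωB97M-V/def2-TZVP; with the median added the sum reads 84.8 kcal/mol and misses by 0.1 kcal/mol: within the allowance. This step belongs to the 223 steps counted.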